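`F[C:9]1=[CH:4][C@H:8]2O[C@@H:7]1[CH:2]=[CH:3]2`

One group is swapped and nothing else: C9 carries a fluoro group in `F[C:9]1=[CH:4][C@@H:8]2[CH:3]=[CH:2][C@H:7]1O2` and a 3,5-difluorophenyl group in `Fc1cc(F)cc([C:9]2=[CH:4][C@H:8]3[CH:3]=[CH:2][C@@H:7]2O3)c1`. The skeleton is the same in both, a six-membered carbon ring with an oxygen bridge between C7 and C8. The step is the same in both as well: the bicycle comes apart into furan and an alkyne. For the fluoro member that step is `F[C:9]1=[CH:4][C@H:8]2O[C@@H:7]1[CH:2]=[CH:3]2>>F[C:9]#[CH:4].o1[cH:8][cH:3][cH:2][cH:7]1`. Two bonds break, C8-C4 and C7-C9. The oxygen stays with C7 and C8 and ends up in the furan ring, while C4 and C9 leave as the alkyne that carries the group.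

The change therefore sits right on a reacting atom: C9 loses its bond to C7, and its neighbour C4 loses its bond to C8. That leaves several things open. How high is the barrier with each group? At the transition state, how far has the bond at the substituted carbon gone, and how far the bond at its neighbour? Which of the two has gone further in each member? Where does each reaction end?

For the energies that come now, unless something else is named, an energy here is an electronic energy at ωB97M-V/def2-TZVP on geometries from B3LYP-D3(BJ)/def2-SVP in the gas phase, and a barrier is counted from the reactant at its lowest located minimum. The barrier question comes first. Going from the 3,5-difluorophenyl member to the fluoro member raises the barrier in electronic energy above the reactant at its lowest located minimum at ωB97M-V/def2-TZVP//B3LYP-D3(BJ)/def2-SVP in the gas phase by 8.5 kcal/mol, from 41.5 kcal/mol to 50.0 kcal/mol.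

Now the transition states, where the two breaking bonds can be taken one at a time. The bond orders are of Wiberg's kind, in the IAO basis, at B3LYP-D3(BJ)/def2-SVP. The group stands on C9. The bond to begin with is C7-C9. Compare the two structures at that bond: C7-C9 at the transition state of the 3,5-difluorophenyl member, 2.39 Å, is longer than that bond at the transition state of the fluoro member, 2.00 Å. Bond order is the other measure to hold against it: the share of its change in bond order that C7-C9 has made at the transition state of the 3,5-difluorophenyl member, 71%, is larger than that at the transition state of the fluoro member, 55%.

Now go one atom along, to C4 and its bond to C8. C8-C4 at the transition state of the 3,5-difluorophenyl member, 1.93 Å, is shorter than that bond at the transition state of the fluoro member, 2.42 Å. Its progress in bond order comes next: the share of its change in bond order that C8-C4 has made at the transition state of the 3,5-difluorophenyl member, 47%, is smaller than that at the transition state of the fluoro member, 70%.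

Then put the two bonds side by side inside each structure. For the fluoro member, C8-C4 at the transition state of the fluoro member, 2.42 Å, is longer than C7-C9, 2.00 Å, and C8-C4 is further along than C7-C9 at the transition state of the fluoro member. Turning to the 3,5-difluorophenyl member, C7-C9 at the transition state of the 3,5-difluorophenyl member, 2.39 Å, is longer than C8-C4, 1.93 Å, and at the transition state of the 3,5-difluorophenyl member, C8-C4 is less advanced than C7-C9. Where along the path does each structure stand? The transition state of the fluoro member is late, and the transition state of the 3,5-difluorophenyl member is central.

The far end of the step is the separated furan and alkyne. The reaction energy in electronic energy between the separate, relaxed molecules of the two sides at ωB97M-V/def2-TZVP//B3LYP-D3(BJ)/def2-SVP in the gas phase for the fluoro member, 26.9 kcal/mol, is higher than that for the 3,5-difluorophenyl member, 14.9 kcal/mol.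

Does the C7-C9 distance at the transition state go along with the barrier here?

In this pair the lower barrier in electronic energy above the reactant at its lowest located minimum at ωB97M-V/def2-TZVP//B3LYP-D3(BJ)/def2-SVP in the gas phase goes with the longer C7-C9 distance at the transition state.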